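In `C[C:6]1=[CH:1][CH2:9][CH:3]=[C:7](c2cc(F)cc(F)c2)[CH2:5]1` a methyl group sits on C6 and a difluorophenyl group on C7, its two fluorine atoms each meta to the bond that joins that group to C7, and C5 stands between these two substituted carbons. The reaction as drawn is `C[C:6]1=[CH:1][CH2:9][CH:3]=[C:7](c2cc(F)cc(F)c2)[CH2:5]1>>C[c:6]1[cH:1][cH:9][cH:3][c:7](-c2cc(F)cc(F)c2)[cH:5]1.[H][H]`. As drawn, from left to right, this step is a loss of dihydrogen from a cyclohexa-1,4-diene to an arene.

The reactant holds one six-membered carbon ring besides the difluorophenyl group, and its ring atoms run C6, C1, C9, C3, C7, C5. This ring has two double bonds, C1-C6 and C7-C3, and two methylene carbons, C9 and C5. These two methylene carbons are linked to each other through C1 and C6 on one side and through C3 and C7 on the other. The neighbours of C9 are C1 and C3, each of which bears one hydrogen and no other group. The neighbours of C5 are C6 and C7, the two carbons that carry the methyl group and the difluorophenyl group.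

Each methylene carbon gives up one hydrogen and keeps its other one: H9 comes from C9 and H5 from C5. The bonds H9-C9 and C5-H5 break, and a new bond, H9-H5, forms between these two hydrogens. The remaining changes lie within the six-membered ring. C9-C1, C9-C3, C6-C5 and C5-C7, drawn single in the reactant, gain double-bond character. C1-C6 and C7-C3, drawn double in the reactant, become bonds of the arene ring. As drawn, the methyl group and the difluorophenyl group stay on C6 and C7.

New in `C[c:6]1[cH:1][cH:9][cH:3][c:7](-c2cc(F)cc(F)c2)[cH:5]1` is the arene ring, in which C9 and C5 each bear one hydrogen, and H9 and H5 now stand apart as `[H][H]`.

B3LYP-D3(BJ)/def2-SVP for energies, geometries and harmonic frequencies alike, an ideal gas at 298.15 K and 1 atm; in this class one molecule passes through the saddle point, and barriers count from the reactant at its lowest located minimum. The Gibbs free energy of activation is the electronic barrier plus the changes in zero-point energy and thermal enthalpy, plus the entropy term, which is minus the temperature times the change in entropy. A correction of -4.1 kcal/mol leads from 46.5 kcal/mol in electronic energy to 42.4 kcal/mol in free energy. 74 reactions counted for the class: a median correction of -4.0 kcal/mol, four in five between -4.3 kcal/mol and -3.5 kcal/mol; here it lies inside that range. For a further reaction of the class: its electronic barrier less 4.0 kcal/mol, margin 0.5 kcal/mol: enough in at least four of five counted reactions. Here: 42.5 kcal/mol with the median correction, 42.4 kcal/mol by the calculation: 0.1 kcal/mol apart, inside the margin.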